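At the reactant end of the path stand two molecules, an aryl azide, `[N-]=[N+]=Nc1cccc(F)c1`, and an alkene with a cyano-bearing chain, `CC(C)=CCC#N`. With the reacting atoms labelled, the step as drawn is `Fc1cccc([N:5]=[N+:2]=[N-:8])c1.C[C:9](C)=[CH:3]CC#N>>C[C:9]1(C)[N:8]=[N:2][N:5](c2cccc(F)c2)[C@H:3]1CC#N`. As drawn, from left to right, this step is a 1,3-dipolar cycloaddition of an azide to an alkene.

In the azide, N5 carries the benzene ring with its fluorine substituent, N2 is the central atom with the formal positive charge, and N8 is the terminal atom with the formal negative charge. In the alkene, C9 carries two methyl groups, while C3 carries one hydrogen and a methylene group joined to the cyano group. The drawing pairs the two ends of the azide with the two carbons of the alkene: N5 meets C3 and N8 meets C9. Two bonds form, N5-C3 and N8-C9. C3-C9 drops to a single bond, and N5-N2 drops to a single bond. N2 takes part in neither new bond, and it stays joined to both N5 and N8. The product as drawn holds a five-membered ring. The fluorine and the cyano group stand on atoms outside these changes. What the drawing leaves open is the height of the barrier and the place of the transition state on the path.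

Two conventions apply from here on. In what follows, unless something else is named, barriers are counted from the complex of the two partners and given in electronic energy, in the gas phase, at B3LYP-D3(BJ)/def2-SVP. Throughout, by bond order is meant the Wiberg bond order in the IAO basis, by charge the IAO charge.

The distances to inspect are those between N5 and C3 and between N8 and C9. 23% into the stretch of the path in which the bonds change, the electronic energy at B3LYP-D3(BJ)/def2-SVP in the gas phase stands at 19.1 kcal/mol above the complex of the two partners; N5-C3 is 2.34 Å long (bond order 0.15), N8-C9 is 2.32 Å long (0.17).

Where does the transition state lie on this path? 42% of the stretch of the path in which the bonds change lies before the transition state. How high is the barrier? The calculation gives a 22.0 kcal/mol barrier above the complex of the two partners, in electronic energy at B3LYP-D3(BJ)/def2-SVP in the gas phase. Beside it stands a 27.1 kcal/mol barrier above the complex of the two partners, in electronic energy at ωB97M-V/def2-TZVP//B3LYP-D3(BJ)/def2-SVP in the gas phase. How far along is the step at the transition state, judged by its forming bonds? Early or late is judged here by the bond orders: on average the two forming bonds have come 35% of their way at the transition state (early under 40%, late over 60%), which makes it early; the place on the way, in per cent of the stretch, is a second measure. The path has a single stage.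

For the bonds N5-C3 and N8-C9, the next point to inspect lies beyond the transition state. 75% into the stretch of the path in which the bonds change, the electronic energy at B3LYP-D3(BJ)/def2-SVP in the gas phase stands at 9.5 kcal/mol above the complex of the two partners; N5-C3 is 1.87 Å long (bond order 0.69), N8-C9 is 1.73 Å long (0.77). The point at 75% of that stretch is not the path's end: its energy stands 29.0 kcal/mol above the minimum at the product end of the path. The step as a whole carries a reaction energy of -19.5 kcal/mol between the minima at the two ends of the path, in electronic energy at B3LYP-D3(BJ)/def2-SVP in the gas phase.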